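The forecaster could see the drawn reaction, the list of bonds that change, the level and the medium, and it could see none of the calculation's numbers. The reaction as drawn is `C[CH2:7][CH2:1][OH:9].O[NH:10][CH:5]=[O:2]>>[O:9]=[CH2:1].C[CH2:7][CH:5]([OH:2])[NH:10]O`. Partner A is `C[CH2:7][CH2:1][OH:9]`, which bears C1, H9, C7 and O9, and partner B is `[O:2]=[CH:5][NH:10]O`, which bears O2, C5 and N10.

The drawing alone tells a good deal. In partner A, C1 carries O9, O9 carries H9, and C7 is the next carbon along the chain, with a methyl group on it. In partner B, C5 is a formyl carbon, double-bonded to O2 and joined to N10, and N10 carries a hydroxyl group. Two bonds form, C7-C5 and H9-O2, and two bonds break, C1-C7 and O9-H9. C1-O9 rises to a double bond and leaves as formaldehyde, while C5-O2 drops to a single bond. The ethyl piece ends up on C5, and H9 ends up on O2.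

The forecaster pictured one transition state with a ring of six atoms: C7, C1, O9, H9, O2 and C5. The forecaster thought the shift of H9 from O9 to O2 would be easy. It judged the moving carbon to be the costly part. It reasoned that an alkyl group would have no lone pair or pi system to support its two partial bonds. It argued that the nitrogen lone pair would dampen the carbonyl and make C5 a poor target for C7. It reasoned that the new double bond of formaldehyde would help. It expected a barrier above those of steps that move a hydrogen instead. It pictured C7 roughly midway between C1 and C5. The proton shift should run ahead of the heavy atoms, which would leave H9-O2 already short. The forecaster concluded that the carbon transfer was symmetric in character, and that the transition state would be central.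

Now to the calculation. The path runs in one stage, and its saddle point carries a single imaginary frequency of 971i cm-1. Of the stretching of the four forming and breaking bonds in the imaginary mode, O9-H9 makes up 52%; of the stretching of the four forming and breaking bonds in the imaginary mode, H9-O2 makes up 40%.

Next comes the cost of the step, and unless something else is named, an energy here is an electronic energy at M06-2X/def2-TZVP on geometries from B3LYP-D3(BJ)/def2-SVP in the gas phase, and a barrier is counted from the complex of the two partners. One way to look at the climb is partner by partner: the 106.4 kcal/mol of electronic energy to distort partner A, the 16.5 kcal/mol of electronic energy to distort partner B and the electronic interaction energy of -53.6 kcal/mol between them add up to the barrier of 69.3 kcal/mol in electronic energy above the separated molecules at B3LYP-D3(BJ)/def2-SVP in the gas phase. The electronic distortion energy of partner B at B3LYP-D3(BJ)/def2-SVP in the gas phase, 16.5 kcal/mol, is smaller than that of partner A, 106.4 kcal/mol. Counted from the complex, the calculation arrives at a barrier in electronic energy above the complex of the two partners at M06-2X/def2-TZVP//B3LYP-D3(BJ)/def2-SVP in the gas phase that comes to 88.9 kcal/mol. The blind forecast of 57.0 kcal/mol for the barrier in electronic energy above the complex of the two partners at M06-2X/def2-TZVP//B3LYP-D3(BJ)/def2-SVP in the gas phase lies 31.9 kcal/mol under the calculated value. For the whole step there is a reaction energy of 22.1 kcal/mol in electronic energy between the minima at the two ends of the path at M06-2X/def2-TZVP//B3LYP-D3(BJ)/def2-SVP in the gas phase.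

The geometry comes next, beginning with the carbon that moves. On the chain of partner A, the optimised structures have C1-C7 measuring 1.52 Å at the reactant end of the path and C1-C7 measuring 2.27 Å at the transition state. The forecast of 2.15 Å for C1-C7 is 0.12 Å shorter than the calculated value and counts as a hit. The new carbon bond shows C7-C5 measuring 1.54 Å at the product end of the path and C7-C5 measuring 2.23 Å at the transition state.

The hydrogen is the other moving part. Where it starts, the path has O9-H9 measuring 0.99 Å at the reactant end of the path and O9-H9 measuring 1.26 Å at the transition state. Where H9 lands, the path has H9-O2 measuring 0.97 Å at the product end of the path and H9-O2 measuring 1.13 Å at the transition state. The forecast of 1.15 Å for H9-O2 is 0.02 Å longer than the calculated value and counts as a hit.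

That leaves the question of how far each bond has come, and by bond order is meant the Wiberg bond order in the IAO basis, by charge the IAO charge, at B3LYP-D3(BJ)/def2-SVP. The bond order of C1-C7 at the transition state, 0.38, and that of O9-H9, 0.36, are about the same, and the bond order of C7-C5 at the transition state, 0.40, is smaller than that of H9-O2, 0.50. Around the two carbonyl carbons the structure has a bond order of 1.50 for C1-O9 at the transition state, a bond order of 1.30 for C5-O2 and a bond order of 1.15 for N10-C5. For the two carbon bonds, C1-C7 has made 62% of its change in bond order, and C7-C5 has made 41% of its change in bond order. For the two bonds to hydrogen, O9-H9 has made 58% of its change in bond order, and H9-O2 has made 57% of its change in bond order. The four forming and breaking bonds have made 54% of their change in bond order on average. The blind forecast that the transition state would be central holds: this is a central transition state.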